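Reading `CC(=O)O[C:9]1=[CH:6][CH2:7]N(C)[CH2:1]1>>CC(=O)O[c:9]1[cH:6][cH:7]n(C)[cH:1]1.[H][H]` from the left: the oxygen of the acetate ester sits on C9, C9 carries a double bond to C6, and the nitrogen with its methyl group stands between C1 and C7. The ring of the reactant has five members, four carbons and one nitrogen. C1 and C7 are methylene carbons, each bonded to that nitrogen; C1 is also bonded to C9, and C7 is also bonded to C6. C9 bears no hydrogen in either structure, its one substituent being the ester oxygen.

On the right stand `CC(=O)O[c:9]1[cH:6][cH:7]n(C)[cH:1]1` and `[H][H]`. One molecule goes in and two come out, with no partner anywhere on the left. The product ring holds the same five atoms, the methyl group is still on the nitrogen, the ester is still on C9, and C1, C6 and C7 each carry one hydrogen.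

Which bonds have to change? One hydrogen leaves C7 and one leaves C1, and those two end up bonded to each other. H7-C7 breaks, C1-H1 breaks, and H7-H1 forms as a new bond. C7 and C1 are not bonded to each other in the ring: the hydrogens that meet start on the carbons at either side of the nitrogen.

The ring carbons rearrange their bonds as well, with the double bonds of the product written out. C7-C6 rises to a double bond. C9-C1 rises to a double bond. C6-C9 drops to a single bond. The ester group and both carbon-nitrogen bonds stay as drawn.

How high does the path go between these structures?

Energies are electronic, at B3LYP-D3(BJ)/def2-SVP; the barrier is counted from the minimum at the reactant end of the path; each number in a solvent rests on single points at the gas-phase geometries and is set against the gas phase; 0.5 kcal/mol or less counts as about the same. In the calculation the step has a barrier of 46.5 kcal/mol in the gas phase. C6 carries one hydrogen on both sides of the arrow. In the conductor-like model acetonitrile lowers the barrier by 0.7 kcal/mol and toluene lowers it by 0.4 kcal/mol: the second counts as about the same as in the gas phase. The methyl group on the nitrogen appears unchanged on both sides of the arrow. In SMD acetonitrile lowers the barrier by 0.5 kcal/mol and toluene lowers it by 0.1 kcal/mol: both count as about the same as in the gas phase. For each solvent the two continuum models, the conductor-like one and SMD, give barriers within 0.5 kcal/mol of each other. The charges are IAO charges. The named atoms are the ring carbons C1, C6, C7 and C9 and the hydrogens H7 and H1; at them H7-C7 and C1-H1 break, H7-H1 forms, C7-C6 and C9-C1 rise to double bonds, and C6-C9 drops to a single bond. At the transition state the named atoms bear 0.24 e less charge, signs aside, than at the reactant end of the path. In every 100 steps computed alike whose named atoms bear over 0.10 e less charge, signs aside, at the transition state, acetonitrile in the conductor-like model lowers the barrier in 31, raises it in 33 and leaves it about the same in 36: this step belongs to the 31 with the lower barrier; in SMD acetonitrile leaves this step's barrier about the same.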